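`c1coc([C:2]([O:5][CH2:8][CH:3]=[CH2:9])=[S:7])c1>>c1coc([C:2](=[O:5])[S:7][CH2:9][CH:3]=[CH2:8])c1`

`CC(C)(C)[C:2]([O:5][CH2:8][CH:3]=[CH2:9])=[S:7]>>CC(C)(C)[C:2](=[O:5])[S:7][CH2:9][CH:3]=[CH2:8]`

The two reactions shown share their class: either one, taken from left to right as drawn, is a [3,3] rearrangement of an O-allylic thiono compound to the S-allylic thiolo compound, drawn as one step.

Same in both reactions: the labelled atoms C2, O5, S7, C8, C3 and C9, and how they are joined on each side of the arrow. On the left-hand side of the 2-furyl member and of the tert-butyl member stands the thiono compound, with the allyl chain on O5, attached through C8, and C9 as the terminal carbon of the chain. On the right-hand side stands the thiolo compound, with the allyl chain on S7, attached through C9, and C8 as the terminal carbon. For both members, S7-C9 forms and O5-C8 breaks. C2-O5 rises to a double bond, and S7-C2 drops to a single bond. In the chain, C8-C3 rises to a double bond, and C3-C9 drops to a single bond. The one group that changes is the substituent on C2. In the 2-furyl member it is a furan ring, attached through the ring carbon next to the ring oxygen. In the tert-butyl member it is a tert-butyl group, attached through its central carbon. On both sides of both reactions, this group sits directly on C2, an atom whose bonds change.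

Two reaction energies within 1.0 kcal/mol of each other are too close to call; otherwise the more negative one is named as the lower; for both members the reaction energy is taken between the reactant and the product, each at its lowest located minimum, right-hand side less left-hand side; the four reaction energies are electronic energies, computed at B3LYP-D3(BJ)/def2-SVP; the structures of reactants and products were optimised once, in the gas phase, and both media use them.

In the gas phase the reaction energy of the 2-furyl member is -10.2 kcal/mol and that of the tert-butyl member -12.3 kcal/mol, so that the tert-butyl member lies 2.1 kcal/mol lower.

In a conductor-like polarizable continuum model of acetonitrile the 2-furyl member shows a reaction energy of -10.4 kcal/mol, the tert-butyl member one of -12.7 kcal/mol; the difference comes to 2.3 kcal/mol, and the lower value belongs to the tert-butyl member.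

Subtracting the 2-furyl member's reaction energy from the tert-butyl member's gives the energy of a formal exchange: the tert-butyl member's reaction forwards, the 2-furyl member's backwards.

On going from the gas phase to the conductor-like model of acetonitrile the reaction energy of the 2-furyl member shifts by -0.2 kcal/mol, the one of the tert-butyl member by -0.4 kcal/mol; the difference was -2.1 kcal/mol and becomes -2.3 kcal/mol: a change of 0.2 kcal/mol.

For this class the count runs over 143 pairs, which draw on 121 reactions: the median sizes are 0.4 kcal/mol for the shift of a reaction energy and 0.3 kcal/mol for the change of a difference; in eight pairs out of ten the change stays at 0.6 kcal/mol or less; a lower member is named in the gas phase in 64 pairs; in the conductor-like model of acetonitrile that member stays lower in 52, gives way in none, and the call is too close in 12; that count includes this pair.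

For a pair of the class that was not counted, take the difference as it stands in the gas phase and use that value in the conductor-like model of acetonitrile: eight pairs out of ten stay within 0.6 kcal/mol; the lower member stays the lower in 52 of 64 pairs that can be ranked; for a single reaction energy the median shift is 0.4 kcal/mol, above the difference's 0.3 kcal/mol yet under two times that; whether the continuum model is right in itself, these counts do not say.

This pair's own difference changes by 0.2 kcal/mol between the two settings, within the rule's 0.6 kcal/mol; in the gas phase as in the conductor-like model of acetonitrile, the lower reaction energy belongs to the tert-butyl member.

How often such an estimate holds was counted on some computed cases of the class; for further cases it may hold less often.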